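`FC(F)(F)c1ccc(C[CH:7]=[O+:6][BH3-:5])cc1`

The bond to be made is H5-C7 and the bond to be broken is B5-H5, in the reaction `FC(F)(F)c1ccc(C[CH:7]=[O+:6][BH3-:5])cc1>>FC(F)(F)c1ccc(C[CH2:7][O:6][BH2:5])cc1`. As drawn, from left to right, this step is a hydride shift from boron to carbon in the Lewis adduct of a borane and a carbonyl compound.

The reactant `[BH3-:5][O+:6]=[CH:7]Cc1ccc(C(F)(F)F)cc1` is one species, with boron and the carbonyl group joined through B5-O6. B5 bears three hydrogens, and H5 is the one named among them. As drawn, the formal negative charge stands on B5 and the formal positive charge on O6. O6 is double-bonded to C7, which makes the oxygen the link between the boron and the carbonyl carbon. Besides O6, C7 bears one hydrogen and a methylene carbon. That methylene carbon ties C7 to a six-membered benzene ring, and the ring carries a trifluoromethyl group para to the methylene carbon. The ring, the trifluoromethyl group and the methylene carbon carry no reacting labels, and none of their bonds stands among those that change.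

The reacting atoms therefore form a short chain, B5, O6 and C7, with H5 on its boron end. The step takes H5 to the carbon end of that chain: B5-H5 is lost and H5-C7 forms in the same step, while C7-O6 drops to a single bond.

In the product `[BH2:5][O:6][CH2:7]Cc1ccc(C(F)(F)F)cc1`, the new bond H5-C7 makes C7 a methylene carbon bearing two hydrogens. O6 now carries single bonds to C7 and B5, B5 bears two hydrogens, and both formal charges are gone. B5-O6 is drawn as a single bond in both structures.

Electronic energies in the gas phase, barriers from the reactant at its lowest located minimum; both levels on geometries from B3LYP-D3(BJ)/def2-SVP. This step's barrier reads 15.2 kcal/mol at B3LYP-D3(BJ)/def2-SVP and 13.4 kcal/mol at ωB97M-V/def2-TZVP, a move by -1.8 kcal/mol. For that change the class's median is -1.8 kcal/mol over 120 steps computed alike; eight of ten lie between -2.6 kcal/mol and -0.8 kcal/mol; this step lies inside that span. For a next step of this class computed alike: add the class's median to the barrier at B3LYP-D3(BJ)/def2-SVP and allow for 1.0 kcal/mol: in eight of ten or more of these steps the sum lay that near the barrier at ωB97M-V/def2-TZVP. On this step itself 15.2 kcal/mol with the median added gives 13.4 kcal/mol, 0.0 kcal/mol from the 13.4 kcal/mol at ωB97M-V/def2-TZVP: within that allowance; taken as it is, the barrier at B3LYP-D3(BJ)/def2-SVP misses that at ωB97M-V/def2-TZVP by 1.8 kcal/mol; this step is one of the 120 steps counted.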